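The bonds to sort out in `C[C:9](=[O:8])[SiH2:3]c1ccc([N+](=O)[O-])cc1>>C[C:9][O:8][SiH2:3]c1ccc([N+](=O)[O-])cc1` are Si3-O8, which forms, and Si3-C9, which breaks. As drawn, from left to right, this step is a 1,2-shift of silicon from carbon to oxygen in an acylsilane.

Note to self: start on the left and take the three reacting atoms one by one. C9 is the carbonyl carbon. It has three neighbours: a methyl group, O8 through a double bond, and Si3 through a single bond. O8 is bonded to C9 alone and carries no other group. Si3 has four single bonds: one to C9, two to hydrogens and one to a benzene ring.

That ring has six carbons and two substituents: silicon on one carbon and a nitro group on the carbon straight across from it, para. The nitro group is drawn with a plus charge on nitrogen and a minus charge on one of its oxygens. Those are the only formal charges on either side of the arrow, and each molecule is neutral overall.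

The methyl group stays on C9, and the aryl group and both hydrogens stay on Si3. None of their bonds changes as drawn. Across the arrow, C9-O8 drops to a single bond.

On the right, in `C[C:9][O:8][SiH2:3]c1ccc([N+](=O)[O-])cc1`, the new bond is Si3-O8. O8 now bears two single bonds, to C9 and Si3. C9 bears just two bonds, to the methyl group and O8, with no hydrogen on it and no charge drawn. Si3 has four single bonds again, with O8 in the place of C9.

In this class one molecule passes through the saddle point; level, geometries and harmonic frequencies: B3LYP-D3(BJ)/def2-SVP, gas phase; both barriers count from the reactant at its lowest located minimum. Zero-point energy is what a molecule's vibrations keep at absolute zero; a barrier takes in its change from starting point to saddle point. This reaction's barrier: 34.8 kcal/mol in electronic energy, 34.1 kcal/mol with zero-point energy; the correction is -0.7 kcal/mol. In the 81 reactions counted for this class the median correction is -0.7 kcal/mol, four in five from -1.1 kcal/mol to -0.4 kcal/mol. Taking 0.7 kcal/mol off the electronic barrier of each of these reactions gave the one with zero-point energy to within 0.4 kcal/mol in at least four cases in five: the margin to keep. For this reaction the median correction gives 34.1 kcal/mol, the computed barrier 34.1 kcal/mol: a gap of 0.0 kcal/mol, inside the margin. On the same geometries the more reliable ωB97M-V/def2-TZVP gives this step an electronic barrier of 26.9 kcal/mol.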